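I look at the drawing: `CC/[CH:1]=[CH:7]/[CH:8]=[CH2:4].CC(=O)OC[CH:3]=[O:9]>>CC[C@@H:1]1[CH:7]=[CH:8][CH2:4][C@H:3](COC(C)=O)[O:9]1`. An ethyl group sits on C1. C4 is a bare methylene end. C7 and C8 lie between them in the chain of four carbons. The acetoxymethyl group sits on C3, the aldehyde carbon, and O9 is the aldehyde oxygen. Two bonds form: C4-C3 and C1-O9. C3-O9 drops to a single bond. C7-C1 drops to a single bond, and C4-C8 drops to a single bond. C8-C7 rises to a double bond. I count the ring in the product: six atoms.

The step drawn here, read from left to right, is a hetero-Diels-Alder reaction of a diene with a heterodienophile.

How high should the climb be? One would expect neither partner to be strongly activated. The forecaster reasoned that the ethyl group would help the diene a little. It reasoned that the acetoxymethyl group would make the carbonyl slightly better as an acceptor. The forecaster argued that this carbon-oxygen pi bond should be harder to add across than a carbon-carbon one because the orbital match should be poorer. It expected a barrier somewhat above that of a simple diene plus alkene. The forecaster reasoned that two pi bonds would be traded for two sigma bonds. It thought the gain would be smaller than for an all-carbon partner because the carbonyl pi bond would be strong. It expected the step to run downhill.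

Now I need an energy. Here the level is ωB97M-V/def2-TZVP//B3LYP-D3(BJ)/def2-SVP in the gas phase, energies are told in electronic energy and a barrier is measured from the separated molecules, save where something else is named. The calculation gives a 20.1 kcal/mol barrier at ωB97M-V/def2-TZVP//B3LYP-D3(BJ)/def2-SVP in the gas phase, in electronic energy, above the separated molecules. The blind forecast of 26.0 kcal/mol for the barrier in electronic energy above the separated molecules at ωB97M-V/def2-TZVP//B3LYP-D3(BJ)/def2-SVP in the gas phase came out 5.9 kcal/mol too high.

I go on to the other kinds of energy. Zero-point energy comes next, and I write down a 22.2 kcal/mol barrier at ωB97M-V/def2-TZVP//B3LYP-D3(BJ)/def2-SVP in the gas phase, in electronic energy with zero-point energy, above the separated molecules. With enthalpy I have a 21.4 kcal/mol barrier at ωB97M-V/def2-TZVP//B3LYP-D3(BJ)/def2-SVP in the gas phase, in enthalpy, above the separated molecules.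

The activation term that enters the rate constant is the reversible work of bringing the molecules to the saddle point at a given temperature.

I commit to a 34.7 kcal/mol barrier at ωB97M-V/def2-TZVP//B3LYP-D3(BJ)/def2-SVP in the gas phase, in free energy (harmonic, 1 atm), above the separated molecules. The low modes get their own treatment in a 36.2 kcal/mol barrier at ωB97M-V/def2-TZVP//B3LYP-D3(BJ)/def2-SVP in the gas phase, in free energy (low modes after Grimme, 1 atm), above the separated molecules. The standard state comes next, with a 32.8 kcal/mol barrier at ωB97M-V/def2-TZVP//B3LYP-D3(BJ)/def2-SVP in the gas phase, in free energy (harmonic, 1 M), above the separated molecules. Both choices at once bring a 34.3 kcal/mol barrier at ωB97M-V/def2-TZVP//B3LYP-D3(BJ)/def2-SVP in the gas phase, in free energy (low modes after Grimme, 1 M), above the separated molecules.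

Where do I start the count? The two partners can also start as a complex. From there I note a 22.0 kcal/mol barrier at ωB97M-V/def2-TZVP//B3LYP-D3(BJ)/def2-SVP in the gas phase, in electronic energy, above the complex of the two partners. The same zero carries a 26.6 kcal/mol barrier at ωB97M-V/def2-TZVP//B3LYP-D3(BJ)/def2-SVP in the gas phase, in free energy (harmonic, 1 atm), above the complex of the two partners.

How far apart do the two zeros lie? Counted from the complex of the two partners the barrier in electronic energy at B3LYP-D3(BJ)/def2-SVP in the gas phase is 3.6 kcal/mol higher than counted from the separated molecules. The depth of the complex is no sharp number here: in a double-zeta basis close partners borrow each other's basis functions, and that lowers both the complex and the transition state by a few kcal/mol against the separated molecules.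

Where does the step lead? The path ends with a -24.5 kcal/mol reaction energy at ωB97M-V/def2-TZVP//B3LYP-D3(BJ)/def2-SVP in the gas phase, in electronic energy, between the minima at the two ends of the path. I also have a -22.5 kcal/mol reaction energy at B3LYP-D3(BJ)/def2-SVP in the gas phase, in electronic energy, between the minima at the two ends of the path. The last entry is a -30.2 kcal/mol reaction energy at ωB97M-V/def2-TZVP//B3LYP-D3(BJ)/def2-SVP in the gas phase, in electronic energy, between the separate, relaxed molecules of the two sides. The blind forecast of -21.0 kcal/mol for the reaction energy in electronic energy between the separate, relaxed molecules of the two sides at ωB97M-V/def2-TZVP//B3LYP-D3(BJ)/def2-SVP in the gas phase came out 9.2 kcal/mol too high.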